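How high is the barrier to turning the aryl ring of this lactone about the bond that holds it? The structure is `[CH3:1][c:8]1c2ccc(cc2o[c:2]([c:7]1-[c:5]1[cH:3]cc(c[c:6]1[CH3:10])O)=[O:9])O`. The moving part is C5-C7, the bond joining a benzene ring with a hydroxy group to a six-membered lactone ring, itself fused to a second benzene ring with a hydroxy group. Structures and energies were taken from a neural network potential named OrbMol v2. The start and the end carry the same bonds, and only the ring on C5 turns. The motion is a turn about the bond between two aromatic rings, through the flat form. Of the four atoms beside the axis, C6 bears a methyl group, C3 bears a hydrogen, C8 bears a methyl group and C2 bears a carbonyl oxygen. In the flat form C6 lines up with C2, and C3 with C8.

The forecaster read both ring edges as crowded and treated the case as a biaryl with all but one flanking position carrying a substantial group. The rings were placed at the start close to a right angle, as no flat arrangement relieved the contacts and overlap across C5-C7 was worth little by comparison, with some departure allowed for the unequal sides of the lactone ring. In the passage the C6 methyl had to slide past O9 while the C3 hydrogen slid past the C8 methyl, the gentler route available because it avoided methyl meeting methyl, though both contacts struck at once. The forecaster judged the contact at oxygen softened, that atom being small, free of hydrogens and splayed outward, perhaps even faintly attracted to the methyl hydrogens. The contact at the C8 methyl seemed stiffer, that group being held in place by the neighbouring ring hydrogen of the fused benzene. Bending at C5-C7, opened angles and ring puckering were taken to absorb part of the load. Weighing these, the forecaster placed the barrier above that of a biaryl with fewer flanking groups and below that of one with every flanking position filled.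

Numbers mean gas-phase electronic energy, counted from the first minimum, where nothing else is named. The calculation gives a barrier of 24.0 kcal/mol in electronic energy. The path was followed from a single starting conformer. For the barrier in electronic energy the forecast stood at 22.0 kcal/mol, 2.0 kcal/mol too low. The same passage also carries a free energy barrier of 26.3 kcal/mol at 298 K (low modes treated after Grimme).

The geometry can be followed point by point. The twist of one ring against the other is about 70° in the first minimum, 5° in the transition structure and about 70° in the second minimum. The guess for the twist at the start, 83°, lay about 13° too wide. The dihedral angle C6-C5-C7-C8 is 177° at the transition state. At the saddle point, where C6 meets C2, H10···O9 is down to 2.24 Å. On the edge where C3 faces C8, the closest contact at the saddle point is H3···H1 at 2.00 Å. In the first minimum the angle C5-C7-C2 is 116°, at the saddle point 121°, in the second minimum 116°. C5-C7 keeps the value 1.49 Å from start to end. In free energy at 298 K, the end minus the start is 0.2 kcal/mol. The potential imitates ωB97M-V with def2-TZVPD. The end lies at 0.0 kcal/mol in electronic energy against the start, which counts as level. Only this passage was computed, not the one that brings C6 past C8.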